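Groups at the reacting atoms, straight off the drawing `COC(=O)[c:8]1c(=O)o[cH:7][cH:9][cH:1]1.C[C:6](Br)=[CH2:4]>>COC(=O)[C@:8]12C(=O)O[C@H:7]([CH:9]=[CH:1]1)[CH2:4][C@:6]2(C)Br`: C8 carries the methyl ester group and stands next to the ring carbonyl carbon, C7 carries one hydrogen and the ring oxygen, C6 carries bromine and a methyl group, and C4 is a methylene end. As drawn, from left to right, this step is a Diels-Alder reaction of a 2-pyrone with an alkene.

The pyrone `COC(=O)[c:8]1[cH:1][cH:9][cH:7]oc1=O` is a six-membered ring, running C8, carbonyl carbon, ring oxygen, C7, C9, C1. Its two carbon-carbon double bonds are drawn as C8-C1 and C9-C7, with the single bond C1-C9 between them. C8 and C7 are the ends of this four-carbon stretch. The alkene `[CH2:4]=[C:6](C)Br` brings one double bond, C6-C4. The labels give the pairing: C8-C6 forms between the ester-bearing carbon and the bromine-bearing carbon, and C7-C4 forms between the oxygen-bearing ring carbon and the methylene end. C8-C1, C9-C7 and C6-C4 each drop to a single bond, and C1-C9 rises to a double bond.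

What is new in `COC(=O)[C@:8]12[CH:1]=[CH:9][C@H:7]([CH2:4][C@:6]1(C)Br)OC2=O` is a six-membered all-carbon ring, C8, C1, C9, C7, C4, C6, spanned between C8 and C7 by the carbonyl carbon and ring oxygen as a two-atom bridge. C8 now bears four carbon neighbours, C6 bears C8, C4, methyl and bromine, C7 bears C4 as well as its hydrogen, oxygen and C9, and C4 is a methylene link between C6 and C7.

Barriers from the separated molecules, in electronic energy, in the gas phase, on geometries optimised at B3LYP-D3(BJ)/def2-SVP. +5.3 kcal/mol: by so much this step's barrier moves from B3LYP-D3(BJ)/def2-SVP, 14.8 kcal/mol, to B3LYP-D3(BJ)/def2-TZVP, 20.1 kcal/mol. Over 180 steps of the class, computed alike, that change has a median of +4.8 kcal/mol; its middle eight tenths run from +4.0 kcal/mol to +6.1 kcal/mol: this step lies inside that span. In eight of ten or more of these steps the class's median, added to the barrier at B3LYP-D3(BJ)/def2-SVP, gave the barrier at B3LYP-D3(BJ)/def2-TZVP to within 1.3 kcal/mol: on a next step of the class computed alike allow for that much. With nothing added this step's barriers at B3LYP-D3(BJ)/def2-SVP and at B3LYP-D3(BJ)/def2-TZVP lie 5.3 kcal/mol apart; once the median is added the distance is 0.5 kcal/mol (the sum: 19.6 kcal/mol): within the allowance. This step is one of the 180 steps counted.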